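Bonds to make and break in `COC(=O)OC[CH2:6][C:1](=O)[N:2]=[N+:9]=[N-:8]>>COC(=O)OC[CH2:6][N:2]=[C:1]=O.[N:9]#[N:8]`: C6-N2 is made, C6-C1 and N2-N9 are broken. As drawn, from left to right, this step is a Curtius rearrangement.

Notes on the reactant, one end of the chain at a time. At one end stands the methyl carbonate group: a carbonyl carbon carrying a methoxy group and a second oxygen. That second oxygen leads into the chain, to a methylene carbon and then to C6, a further methylene carbon with two hydrogens. C6 is bonded to C1, the carbon of an acyl azide. As drawn, C1 bears C6, a doubly bonded oxygen and N2. N2 is the inner nitrogen of the azide, singly bonded to C1 and doubly bonded to N9. N9 carries the formal positive charge and is doubly bonded to N8, the end nitrogen, which carries the formal negative charge. The azide is therefore an unbranched run of three nitrogens, and N2 is the one attached to the carbonyl carbon.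

The carbonate group and the methylene carbon next to C6 are bonded the same way on both sides of the arrow. All the changes lie between C6 and N8. One molecule goes in and two come out. C6 gives up C1 and takes N2 as its partner, and N2 parts from N9 in the same step. Two further bonds change order: C1-N2 rises to a double bond and N9-N8 rises to a triple bond. New in the organic product is the isocyanate group: N2 now bears C6 and a double bond to C1, and C1 bears two double bonds, one to N2 and one to its oxygen. The other product is dinitrogen, made of N9 and N8.

In this class one molecule passes through the saddle point; level, geometries and harmonic frequencies: B3LYP-D3(BJ)/def2-SVP; an ideal gas, 298.15 K, 1 atm; barriers count from the reactant at its lowest located minimum. A Gibbs free energy of activation adds to the electronic barrier the changes in zero-point energy, thermal enthalpy and, times minus the temperature, entropy. A correction of -4.1 kcal/mol leads from 37.3 kcal/mol in electronic energy to 33.2 kcal/mol in free energy. One molecule keeps its translation and nearly all its rotation: the entropy term alone comes to -1.4 kcal/mol. 220 reactions counted for the class: a median correction of -3.6 kcal/mol, four in five between -4.9 kcal/mol and -3.1 kcal/mol; here it lies inside that range. Taking 3.6 kcal/mol off the electronic barrier of each of these reactions gave the one in free energy to within 1.3 kcal/mol in at least four cases in five: the margin to keep. Here: 33.7 kcal/mol with the median correction, 33.2 kcal/mol by the calculation: 0.5 kcal/mol apart, inside the margin. With the geometries unchanged, a better level, ωB97M-V/def2-TZVP, gives this step an electronic barrier of 28.9 kcal/mol.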